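The forecaster thought of a ring coming apart on seeing `COC(=O)[C:7]1=[C:3](c2cccc(Cl)c2)[CH2:9][N:6]=[N:5][CH2:8]1>>COC(=O)[C:7]([C:3](c1cccc(Cl)c1)=[CH2:9])=[CH2:8].[N:6]#[N:5]`. The step drawn here, read from left to right, is a retro-Diels-Alder loss of dinitrogen from a 3,6-dihydropyridazine to a diene. What can be read off the drawing? The ring has six atoms: C3, C7, C8, N5, N6 and C9. C7 carries the ester group and C3 carries the chlorinated aryl ring. C8 and C9 are the two methylene carbons, each bonded to one nitrogen atom, and N5 and N6 are joined by a double bond. C8-N5 and C9-N6 break. C3-C7 drops to a single bond, while C7-C8 and C9-C3 rise to double bonds, and N5-N6 rises to a triple bond. What do we need to ask next? Three things: how long the two breaking bonds are at the transition state, where on the path that transition state lies, and how high the barrier stands.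

The forecaster reasoned that dinitrogen and a conjugated diene would make a very large driving force. It concluded that so strong a driving force should give a transition state that resembles the reactant, early on the path. Both carbon-nitrogen bonds would then be stretched only moderately. The forecaster thought the ester on C7 a stronger conjugating group than the aryl ring on C3, and it expected C8-N5 to stretch a little further than C9-N6. The forecaster judged that a ring losing dinitrogen should have a barrier below that of a ring shedding a carbon fragment.

What sort of path links the two ends? Along the path the bonds change in one stage, and the saddle point has a single imaginary frequency of 486i cm-1. Which bonds carry that motion? C9-N6 makes up 54% of the stretching of the two breaking bonds in the imaginary mode, and C8-N5 makes up 46% of the stretching of the two breaking bonds in the imaginary mode.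

Now the lengths, beginning at the ring as drawn. The ring holds C9-N6 at 1.51 Å at the reactant end of the path and C8-N5 at 1.50 Å. What becomes of the bond at C9 on the way to the saddle point? The optimised structure has C9-N6 at 1.95 Å at the transition state. The forecast of 2.05 Å for C9-N6 came out 0.10 Å too long, which counts as a hit. And the bond at C8? Here the same structure has C8-N5 at 1.73 Å. The forecast of 2.15 Å for C8-N5 came out 0.42 Å too long. The guess that C8-N5 would stretch further than C9-N6 does not hold: C9-N6 is the more stretched of the two.

Distances alone leave a question open: how much of each bond is left? For that, the bond orders are of Wiberg's kind, in the IAO basis and the charges are IAO charges, at B3LYP-D3(BJ)/def2-SVP. The two breaking bonds appear as C9-N6 with a bond order of 0.51 at the transition state and C8-N5 with a bond order of 0.65. Along the carbon frame the structure has C9-C3 with a bond order of 1.32, C7-C8 with a bond order of 1.22 and C3-C7 with a bond order of 1.44. Between the nitrogen atoms stands N5-N6 with a bond order of 2.37. How far has each breaking bond travelled? C9-N6 stands at 46% of its change in bond order, and C8-N5 stands at 32% of its change in bond order. On average the two breaking bonds stand at 39% of their change in bond order. That settles the place of the saddle point on the path. The blind forecast that the transition state would be early holds: this is an early transition state.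

Has charge moved on the way there? One nitrogen atom shows N5 with a charge of -0.08 e at the reactant end of the path and N5 with a charge of -0.03 e at the transition state. Its neighbour shows N6 with a charge of -0.09 e at the reactant end of the path and N6 with a charge of -0.05 e at the transition state. The methylene carbons have to be checked as well. One of them shows C9 with a charge of -0.19 e at the reactant end of the path and C9 with a charge of -0.24 e at the transition state, the other C8 with a charge of -0.19 e at the reactant end of the path and C8 with a charge of -0.18 e at the transition state.

Energies come next, and energies are given in electronic energy at ωB97M-V/def2-TZVP//B3LYP-D3(BJ)/def2-SVP in the gas phase, unless something else is named, and a barrier is counted from the minimum at the reactant end of the path. How far apart do the two ends of the path lie? The calculation gives a reaction energy in electronic energy between the minima at the two ends of the path at ωB97M-V/def2-TZVP//B3LYP-D3(BJ)/def2-SVP in the gas phase that comes to -37.6 kcal/mol. That leaves the climb to the saddle point, the last thing on the list. The step faces a 12.7 kcal/mol barrier in electronic energy above the minimum at the reactant end of the path at ωB97M-V/def2-TZVP//B3LYP-D3(BJ)/def2-SVP in the gas phase. The blind forecast of 28.0 kcal/mol for the barrier in electronic energy above the minimum at the reactant end of the path at ωB97M-V/def2-TZVP//B3LYP-D3(BJ)/def2-SVP in the gas phase came out 15.3 kcal/mol too high.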